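I start from the drawing, `NC(=O)[CH:8](O)[C-:5]=[NH2+:1]>>NC(=O)/[C:8](O)=[CH:5]/[NH2:1]`. C8 carries a hydroxyl group, a primary amide group and H8. Its neighbour C5 has a formal negative charge and a double bond to N1, which is written as a cationic nitrogen with two hydrogens. C5 itself has no hydrogen.

What has to happen? H8 goes from C8 to the adjacent carbon. C8-H8 breaks. C5-H8 forms. In the product `[NH2:1]/[CH:5]=[C:8](\O)C(N)=O` the bond C8-C5 rises to a double bond and N1-C5 drops to a single bond, and the formal charges are gone. At the saddle point the reacting atoms C8, H8 and C5 form a ring of three atoms.

The saddle point and the minima on both sides were optimised at B3LYP-D3(BJ)/def2-SVP. Every other level is a single point on those geometries. How high is the barrier, and how much does the number move when the level changes?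

I fix the convention now: what follows is electronic energy at B3LYP-D3(BJ)/def2-SVP in the gas phase wherever nothing else is named, with each barrier counted from the minimum at the reactant end of the path.

I begin with the dispersion term, and the calculation gives that at B3LYP-D3(BJ)/def2-SVP, in electronic energy, the D3(BJ) dispersion term moves the barrier, counted from the minimum at the reactant end of the path, by 0.4 kcal/mol, which counts as about the same.

Next I change both the functional and the basis set. What does that do to the barrier? By the calculation, going from B3LYP-D3(BJ)/def2-SVP to M06-2X/def2-TZVP//B3LYP-D3(BJ)/def2-SVP, in electronic energy in the gas phase, raises the barrier, counted from the minimum at the reactant end of the path, by 1.1 kcal/mol.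

Then the remaining level, where the calculation shows that going from B3LYP-D3(BJ)/def2-SVP to ωB97M-V/def2-TZVP//B3LYP-D3(BJ)/def2-SVP, in electronic energy in the gas phase, raises the barrier, counted from the minimum at the reactant end of the path, by 1.6 kcal/mol.

Now the barriers themselves, in that same order of levels. For the geometry's own level the calculation gives a barrier of 22.5 kcal/mol in electronic energy above the minimum at the reactant end of the path at B3LYP-D3(BJ)/def2-SVP in the gas phase.

With the dispersion term left out it gives a barrier of 22.2 kcal/mol in electronic energy above the minimum at the reactant end of the path at B3LYP/def2-SVP//B3LYP-D3(BJ)/def2-SVP in the gas phase.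

The next single point gives a barrier of 23.6 kcal/mol in electronic energy above the minimum at the reactant end of the path at M06-2X/def2-TZVP//B3LYP-D3(BJ)/def2-SVP in the gas phase.

The final single point gives a barrier of 24.1 kcal/mol in electronic energy above the minimum at the reactant end of the path at ωB97M-V/def2-TZVP//B3LYP-D3(BJ)/def2-SVP in the gas phase.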